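Read as drawn, the reactant `[H]/[N:5]=[C:4]([NH2:6])/[C:9](C)=[C:3](\C)N` carries two nitrogen atoms on C4: the imine nitrogen N5, joined by a double bond, and the amino nitrogen N6, joined by a single bond. C4 is also bonded to C9, which bears a methyl group and is doubly bonded to C3. C3 in turn bears a methyl group and an amino group of its own. In the product `C[C:9](=[C:4]=[NH:5])[C:3](C)(N)[NH2:6]` the amino nitrogen N6 stands on C3, which now holds two amino groups and a methyl group. Here C4 is left with two double bonds, one to C9 and one to N5. The labelled reaction is `[H]/[N:5]=[C:4](/[C:9](C)=[C:3](\C)N)[NH2:6]>>C[C:9](=[C:4]=[NH:5])[C:3](C)(N)[NH2:6]`. Two bonds change as drawn at nitrogen: C3-N6 forms and C4-N6 breaks. Among the carbon atoms, C9-C3 drops to a single bond and C4-C9 rises to a double bond. The reacting atoms N6, C4, C9 and C3 make up a ring of four atoms at the transition state.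

What would one expect from these structures alone? The forecaster reasoned that the amino group on C3 would push electron density through C9 toward C4 and thereby help to expel N6. It reasoned that N6 would swing over only once C3 had become electrophilic. It therefore expected the breaking bond to change ahead of the forming one, and it expected a profile in two stages over one transition state. The forecaster judged that giving up the conjugated arrangement for a cumulated one would make the step uphill, so that the transition state should come late. The forecaster thought that the four-membered arrangement and the uphill character would together make the barrier high.

Two conventions are needed to follow the path: what follows is electronic energy at B3LYP-D3(BJ)/def2-SVP in the gas phase wherever nothing else is named, with each barrier counted from the minimum at the reactant end of the path, and charges are IAO charges and bond orders are Wiberg bond orders in the IAO basis.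

The place to look at the reactant end is the position of N6 relative to its two carbon partners. There, 1% into the stretch of the path in which the bonds change, the electronic energy at B3LYP-D3(BJ)/def2-SVP in the gas phase stands at 29.7 kcal/mol above the minimum at the reactant end of the path; C3-N6 is 2.52 Å long (bond order 0.04), C4-N6 is 1.44 Å long (1.04).

The next thing to ask is where the top of the path lies among the bond changes. The calculation places it as follows: the transition state lies at 51% of the stretch of the path in which the bonds change. On the position of the transition state: the blind forecast that the transition state would be late does not hold: judged by how far the bond changes have come, the transition state is central.

How do the two bonds to N6 share out the change? In the calculation, C3-N6 reaches half of its change at 48% of the stretch of the path in which the bonds change, while C4-N6 reaches half of its change at 71% of that stretch. On the sequence: the blind forecast that C4-N6 would change before C3-N6 along the path does not hold: along the path C3-N6 changes before C4-N6. On the shape of the profile: the forecast that the path would run in two stages does not hold: the path runs in one stage.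

At the product end the same two distances are again what to look at. There, 99% into the stretch of the path in which the bonds change, the electronic energy at B3LYP-D3(BJ)/def2-SVP in the gas phase stands at 32.8 kcal/mol above the minimum at the reactant end of the path; C3-N6 is 1.49 Å long (bond order 0.95), C4-N6 is 2.29 Å long (0.08).

There remains the height of the top. The calculation gives a 52.3 kcal/mol barrier in electronic energy above the minimum at the reactant end of the path at B3LYP-D3(BJ)/def2-SVP in the gas phase. With the second functional on the same geometries it gives a 51.7 kcal/mol barrier in electronic energy above the minimum at the reactant end of the path at ωB97M-V/def2-TZVP//B3LYP-D3(BJ)/def2-SVP in the gas phase. On the height: the blind forecast of 40.0 kcal/mol for the barrier in electronic energy above the minimum at the reactant end of the path at B3LYP-D3(BJ)/def2-SVP in the gas phase came out 12.3 kcal/mol too low.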